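Let us put the two alkynes on the board, `C[C:7]#[C:1]Cc1ccccc1` and `C[C:7]#[C:1]c1ccc(Br)cc1`, and beside them their common partner, `[CH:8]#[N+:6][NH-:3]`. Each alkyne carries a methyl group on C7. On C1 the benzyl member has a methylene that links its ring to the triple bond, while the 4-bromophenyl member has its ring bonded straight to C1. In the partner, C8 is the carbon end and N3 the nitrogen end, with N6 between them.

We write out the first member in full: `[CH:8]#[N+:6][NH-:3].C[C:7]#[C:1]Cc1ccccc1>>C[c:7]1[cH:8][n:6][nH:3][c:1]1Cc1ccccc1`. The second runs the same way on paper. C8-C7 forms and N3-C1 forms, and the product ring holds C7, C8, N6, N3 and C1. So we have one change, and it sits directly on C1, an atom that takes up a new bond.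

What might that change do? The forecaster reasoned that a ring conjugated with the triple bond would improve the orbital interaction with the partner in both directions. The bromine at the far position should pull a little further electron density away. The forecaster thought the benzyl member would behave as a plain dialkyl alkyne, since a saturated methylene would separate its ring from C1. It concluded that the 4-bromophenyl member should have the lower barrier, and it put a figure on the gap.

The level is ωB97M-V/def2-TZVP//B3LYP-D3(BJ)/def2-SVP in the gas phase, the energies are given in electronic energy and a barrier is counted from the complex of the two partners, unless something else is named. The blind forecast that the 4-bromophenyl member would have the lower barrier holds: the barrier in electronic energy above the complex of the two partners at ωB97M-V/def2-TZVP//B3LYP-D3(BJ)/def2-SVP in the gas phase for the 4-bromophenyl member, 15.2 kcal/mol, is lower than that for the benzyl member, 16.5 kcal/mol. As for the size of the gap, the blind forecast of 2.0 kcal/mol for the gap by which the 4-bromophenyl member would lie below the other, both barriers taken in electronic energy above the complex of the two partners at ωB97M-V/def2-TZVP//B3LYP-D3(BJ)/def2-SVP in the gas phase, came out 0.7 kcal/mol too large, which counts as a hit. Stated member against member, the barrier in electronic energy above the complex of the two partners at ωB97M-V/def2-TZVP//B3LYP-D3(BJ)/def2-SVP in the gas phase of the 4-bromophenyl member lies 1.3 kcal/mol below that of the benzyl member.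

Now we turn to the two transition states, and we fix our terms: by bond order is meant the Wiberg bond order in the IAO basis, by charge the IAO charge, at B3LYP-D3(BJ)/def2-SVP. The changed group sits on C1. The bond to ask about is N3-C1, and beside it C8-C7. At the transition state of the benzyl member, C8-C7 and N3-C1 are about equally far along; at the transition state of the 4-bromophenyl member, C8-C7 and N3-C1 are about equally far along. On the position along the path, the transition state is early in both members. The two members are about the same in the mean share of their change in bond order that the two forming bonds have made, the charge on C8, the charge on N3, the charge on C1 and the synchronicity, all at the transition state.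

We look next at the carbon that keeps the methyl group: the calculation has -0.07 e on C7 at the transition state of the benzyl member, beside -0.05 e on C7 at the transition state of the 4-bromophenyl member.

At the far end of each path stand the products, `Cc1cn[nH]c1Cc1ccccc1` and `Cc1cn[nH]c1-c1ccc(Br)cc1`. The reaction energy in electronic energy between the minima at the two ends of the path at ωB97M-V/def2-TZVP//B3LYP-D3(BJ)/def2-SVP in the gas phase for the benzyl member, -102.7 kcal/mol, and that for the 4-bromophenyl member, -103.6 kcal/mol, are about the same.

One more pair of barriers goes on the board, and we leave the reader to set it beside the first pair. The benzyl member shows a 15.1 kcal/mol barrier in electronic energy above the complex of the two partners at B3LYP-D3(BJ)/def2-SVP in the gas phase for the benzyl member. The 4-bromophenyl member shows a 14.2 kcal/mol barrier in electronic energy above the complex of the two partners at B3LYP-D3(BJ)/def2-SVP in the gas phase for the 4-bromophenyl member.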